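In `Clc1ccc([CH:7]=[N+:3]=[N-:8])cc1.C/[CH:5]=[CH:2]\C=O>>C[C@@H:5]1[N:8]=[N:3][C@@H:7](c2ccc(Cl)cc2)[C@@H:2]1C=O`, C7 carries an aryl ring bearing chlorine and is bonded to N3, and N3 is bonded to the terminal N8. On the other partner, C5 carries a methyl group, C2 carries the aldehyde group, and the two are joined by a double bond. The bonds C7-C2 and N8-C5 form, so a five-membered ring closes through C5, N8, N3, C7 and C2. C7-N3 drops to a single bond, and C2-C5 drops to a single bond. The step drawn here, read from left to right, is a 1,3-dipolar cycloaddition of a diazo compound to an alkene.

The forecaster reasoned that the aryl ring on C7 should stabilise the dipole. The aldehyde group on C2 should activate the alkene by lowering its empty orbital. The forecaster judged this pairing favourable for the frontier orbitals and expected this to ease the climb. The methyl group on C5 should add a slight cost at the N8-C5 bond. The forecaster expected the step to release energy because two new sigma bonds should outweigh the lost alkene pi bond and part of the diazo bonding. The lost conjugation of the aldehyde with the alkene and part of the aryl conjugation should trim that release.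

What follows is electronic energy at ωB97M-V/def2-TZVP on geometries from B3LYP-D3(BJ)/def2-SVP in the gas phase, with each barrier counted from the separated molecules, wherever nothing else is named. The calculation finds a barrier that comes to 12.6 kcal/mol above the separated molecules, in electronic energy at ωB97M-V/def2-TZVP//B3LYP-D3(BJ)/def2-SVP in the gas phase. As to the height of the saddle point, the blind forecast of 13.0 kcal/mol for the barrier in electronic energy above the separated molecules at ωB97M-V/def2-TZVP//B3LYP-D3(BJ)/def2-SVP in the gas phase proved 0.4 kcal/mol too high, which counts as a hit.

The two partners also form a complex, a minimum at the reactant end of the path, and the count can start there. From the complex, the same saddle point presents a barrier that comes to 20.2 kcal/mol above the complex of the two partners, in electronic energy at ωB97M-V/def2-TZVP//B3LYP-D3(BJ)/def2-SVP in the gas phase. Counted from the complex of the two partners the barrier in electronic energy at B3LYP-D3(BJ)/def2-SVP in the gas phase is 9.1 kcal/mol higher than counted from the separated molecules. Keep basis-set superposition in mind: with a double-zeta basis, partners that sit close use each other's basis functions, so the complex and the saddle point both come out a few kcal/mol too low relative to the separated molecules.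

The next variable is the level of theory, on unchanged geometries. With the saddle point and the minima on both sides kept as optimised at B3LYP-D3(BJ)/def2-SVP, the barrier in electronic energy above the separated molecules in the gas phase comes to 10.0 kcal/mol at B3LYP-D3(BJ)/def2-SVP, 17.0 kcal/mol at B3LYP/6-31G(d), 9.1 kcal/mol at PBE0-D3(BJ)/def2-SVP, 13.3 kcal/mol at ωB97X-D/def2-SVP and 12.6 kcal/mol at ωB97M-V/def2-TZVP. Measured against the level of the geometries, from B3LYP-D3(BJ)/def2-SVP to B3LYP/6-31G(d)//B3LYP-D3(BJ)/def2-SVP the barrier, counted from the separated molecules, rises by 7.0 kcal/mol; both barriers are in electronic energy in the gas phase. In the next pairing, from B3LYP-D3(BJ)/def2-SVP to ωB97X-D/def2-SVP//B3LYP-D3(BJ)/def2-SVP the barrier, counted from the separated molecules, rises by 3.3 kcal/mol; both barriers are in electronic energy in the gas phase. In the remaining pairing, from B3LYP-D3(BJ)/def2-SVP to PBE0-D3(BJ)/def2-SVP//B3LYP-D3(BJ)/def2-SVP the barrier, counted from the separated molecules, moves by 0.9 kcal/mol: the two values count as about the same; both barriers are in electronic energy in the gas phase.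

Continuum solvent models come last, in two pairs. At B3LYP-D3(BJ)/def2-SVP, in electronic energy, a conductor-like polarizable continuum model of acetonitrile in place of the gas phase moves the barrier, counted from the separated molecules, by 0.2 kcal/mol: the two values count as about the same; at B3LYP-D3(BJ)/def2-SVP, in electronic energy, the SMD (solvation model based on density) continuum model of acetonitrile in place of the gas phase moves the barrier, counted from the separated molecules, by 0.0 kcal/mol: the two values count as about the same. In the second pair, at B3LYP-D3(BJ)/def2-SVP, in electronic energy, a conductor-like polarizable continuum model of toluene in place of the gas phase moves the barrier, counted from the separated molecules, by 0.1 kcal/mol: the two values count as about the same; at B3LYP-D3(BJ)/def2-SVP, in electronic energy, the SMD (solvation model based on density) continuum model of toluene in place of the gas phase moves the barrier, counted from the separated molecules, by 0.4 kcal/mol: the two values count as about the same.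

There remains the place where the step leads. The step has a -35.4 kcal/mol reaction energy between the separate, relaxed molecules of the two sides, in electronic energy at ωB97M-V/def2-TZVP//B3LYP-D3(BJ)/def2-SVP in the gas phase. The blind forecast of -32.0 kcal/mol for the reaction energy in electronic energy between the separate, relaxed molecules of the two sides at ωB97M-V/def2-TZVP//B3LYP-D3(BJ)/def2-SVP in the gas phase proved 3.4 kcal/mol too high. The path has a -26.3 kcal/mol reaction energy between the minima at the two ends of the path, in electronic energy at ωB97M-V/def2-TZVP//B3LYP-D3(BJ)/def2-SVP in the gas phase. The same path carries a -15.6 kcal/mol reaction energy between the minima at the two ends of the path, in electronic energy at B3LYP-D3(BJ)/def2-SVP in the gas phase.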